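Start with what sits at the reacting atoms in `COC(=O)[N-:7]/[N+:3](C)=[N:2]/C.C1CC1[C:1]#[CH:6]>>COC(=O)[N:7]1[N:3](C)[N:2](C)[CH:6]=[C:1]1C1CC1`. The step drawn here, read from left to right, is a 1,3-dipolar cycloaddition of an azimine to an alkyne. The azimine, `COC(=O)[N-:7]/[N+:3](C)=[N:2]/C`, is a chain of three nitrogens. At one end, N2 carries a methyl group and a double bond to N3. The middle atom, N3, carries a second methyl group and the formal plus charge. At the other end, N7 carries the formal minus charge and a methoxycarbonyl group, attached through its carbonyl carbon. The alkyne, `C1CC1[C:1]#[CH:6]`, has two different ends: C1 carries a cyclopropyl group, and C6 carries a hydrogen. Two bonds form: N2-C6 joins the N2 end of the chain to the hydrogen-bearing alkyne carbon, and N7-C1 joins the N7 end to the cyclopropyl-bearing one. In the drawn product, `COC(=O)[N:7]1[C:1](C2CC2)=[CH:6][N:2](C)[N:3]1C`, N2-N3 drops to a single bond, C6-C1 is a double bond where the alkyne had a triple bond, and both formal charges are gone. N7, N3, N2, C6 and C1 make up a five-membered ring there.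

One level serves throughout, B3LYP-D3(BJ)/def2-SVP, and the energies are electronic; as its zero a barrier has the separated molecules; a solvent model enters by single points alone, on the geometries optimised in the gas phase. This step's barrier stands at 5.9 kcal/mol in the gas phase and at 7.9 kcal/mol in a conductor-like polarizable continuum model of toluene, a shift of +2.0 kcal/mol with the change of medium. With 406 steps of this class counted, the shifts centre on a median of +2.0 kcal/mol, with eight of ten inside +0.8 kcal/mol to +3.3 kcal/mol; this step, itself counted, lies within that span. Should a further step of the class come up, the estimate of the barrier in the conductor-like model of toluene is the value in the gas phase plus 2.0 kcal/mol, in most cases within 1.3 kcal/mol (so far does the span reach from its median); the margin takes up the spread of the shift: how near a continuum model comes to a real solvent is another matter; more than half of the median shift is margin here (1.3 kcal/mol of 2.0 kcal/mol): the direction carries to a further step, the size much less so. For the step at hand, 5.9 kcal/mol plus 2.0 kcal/mol gives 7.9 kcal/mol, the very value computed in the conductor-like model of toluene, to the tenth; with nothing added the gap would be 2.0 kcal/mol.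

How often such an estimate holds was counted on some computed cases of the class; for further cases it may hold less often.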